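On the board we have `COC(=O)[N:7]=[N+:6]=[N-:9]` and `[CH:4]#[C:8]CC1OCCO1`, and we begin with what sits where. In the azide an ester group stands on N7, N6 is the middle nitrogen, and N9 at the far end carries no group at all. In the alkyne, C4 is the terminal carbon and keeps its hydrogen, while C8 bears a methylene arm. That arm ends in a five-membered ring with two oxygen atoms. So one end of the azide is substituted and the other is bare, and the triple bond has the same two kinds of end.

We can pair these ends in two ways, and we write both down. One pairing is `COC(=O)[N:7]=[N+:6]=[N-:9].C1COC(C[C:8]#[CH:4])O1>>COC(=O)[n:7]1[n:6][n:9][cH:4][c:8]1CC1OCCO1`. Here N7-C8 forms and N9-C4 forms, and the product is `COC(=O)n1nncc1CC1OCCO1`. We call this the substituted carbon at substituted nitrogen path. The other pairing is `COC(=O)[N:7]=[N+:6]=[N-:9].C1COC(C[C:8]#[CH:4])O1>>COC(=O)[n:7]1[n:6][n:9][c:8](CC2OCCO2)[cH:4]1`. Here N7-C4 forms and N9-C8 forms, and the product is `COC(=O)n1cc(CC2OCCO2)nn1`. We call this the substituted carbon at terminal nitrogen path. Each product is a five-membered ring with three nitrogen atoms in a row.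

Before any number, we listen to a forecaster who worked from the structures. The forecaster reasoned that the ester group would pull electron density out of the azide. It reasoned, mistakenly, that the empty orbital of the azide would be concentrated on N7, when in an azide that orbital is larger on the terminal nitrogen, here N9. It also reasoned that the filled orbital of the alkyne would have its larger lobe on C4. From that mistaken picture of the azide, the forecaster expected that matching large lobe to large lobe would join N7 to C4 and N9 to C8. The forecaster argued that the rival pairing would set the ester group beside the methylene arm. It thought that this approach would count against that pairing. The forecaster thought that the alkyne substituent would donate only weakly and that the azide would be only moderately polarized. The forecaster expected that the substituted carbon at terminal nitrogen path would have the lower barrier, and it guessed a figure for the gap.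

What follows is electronic energy at ωB97M-V/def2-TZVP on geometries from B3LYP-D3(BJ)/def2-SVP in the gas phase, with each barrier counted from the separated molecules, wherever nothing else is named. On the direction of the gap, the blind forecast that the substituted carbon at terminal nitrogen path would have the lower barrier does not hold: the barrier in electronic energy above the separated molecules at ωB97M-V/def2-TZVP//B3LYP-D3(BJ)/def2-SVP in the gas phase on the substituted carbon at terminal nitrogen path, 21.0 kcal/mol, is higher than that on the substituted carbon at substituted nitrogen path, 19.1 kcal/mol. The blind forecast of 2.0 kcal/mol for the gap by which the substituted carbon at terminal nitrogen path would lie below the other, both barriers taken in electronic energy above the separated molecules at ωB97M-V/def2-TZVP//B3LYP-D3(BJ)/def2-SVP in the gas phase, came out 3.9 kcal/mol too large.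

The substituted carbon at substituted nitrogen path is favoured over the substituted carbon at terminal nitrogen path, of the paths computed. Set side by side, the barrier in electronic energy above the separated molecules at ωB97M-V/def2-TZVP//B3LYP-D3(BJ)/def2-SVP in the gas phase of the substituted carbon at terminal nitrogen path lies 1.9 kcal/mol above that of the substituted carbon at substituted nitrogen path.

Now we walk up to each saddle point and look at the bonds being made. For the progress of each bond, bond orders are Wiberg bond orders in the IAO basis, at B3LYP-D3(BJ)/def2-SVP. We take the substituted carbon at substituted nitrogen path now. In its optimised structure, N7-C8 at the transition state of the substituted carbon at substituted nitrogen path, 2.25 Å, is longer than N9-C4, 2.11 Å. The bond orders tell us where these two contacts stand: N7-C8 stands at 20% of its change in bond order at the transition state of the substituted carbon at substituted nitrogen path, and N9-C4 stands at 26% of its change in bond order.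

Over on the other side of the board, the substituted carbon at terminal nitrogen path brings the other two pairs of atoms into contact. In the computed geometry, N9-C8 at the transition state of the substituted carbon at terminal nitrogen path, 2.17 Å, is shorter than N7-C4, 2.21 Å. Turning to the bond orders on this path, N7-C4 stands at 22% of its change in bond order at the transition state of the substituted carbon at terminal nitrogen path, and N9-C8 stands at 23% of its change in bond order. Reading those two side by side, at the transition state of the substituted carbon at terminal nitrogen path, N9-C8 and N7-C4 are about equally far along. For the two paths at once, the transition state is early in both paths.

Now the products, the two rings we drew at the start. The reaction energy in electronic energy between the separate, relaxed molecules of the two sides at ωB97M-V/def2-TZVP//B3LYP-D3(BJ)/def2-SVP in the gas phase on the substituted carbon at substituted nitrogen path, -67.9 kcal/mol, and that on the substituted carbon at terminal nitrogen path, -68.6 kcal/mol, are about the same.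

One more question for the board: what does the method behind the geometries give for the two barriers? The barrier in electronic energy above the separated molecules at B3LYP-D3(BJ)/def2-SVP in the gas phase on the substituted carbon at substituted nitrogen path, 10.8 kcal/mol, is lower than that on the substituted carbon at terminal nitrogen path, 14.4 kcal/mol.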